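Bonds to make and break, reading `Cc1ccc(/[N:4]=[CH:6]/[C:7](C)=[N+:3]=[N-:8])cc1>>Cc1ccc(-[n:4]2[cH:6][c:7](C)[n:3][n:8]2)cc1`: the list has one entry, N4-N8, which forms. As drawn, from left to right, this step is a ring closure of an alpha-diazoimine to a 1,2,3-triazole. The reactant is an open chain running N4, C6, C7, N3, N8. N4 is the imine nitrogen: it carries a benzene ring with a methyl group para to it, and it is doubly bonded to C6. C6 bears one hydrogen and is singly bonded to C7. C7 bears a methyl group and is doubly bonded to N3, the diazo centre with the formal plus charge. N8, at the end of the chain, has the formal minus charge. N4 and N8 are the two ends of that chain, so N4-N8 closes a five-membered ring. As drawn, N4-C6 and C7-N3 drop to single bonds and C6-C7 rises to a double bond. New in the product: that ring, with three nitrogens and two carbons and no formal charges, where N4 now bears the aryl ring, C6 and N8. Measured from the minimum at the reactant end of the path, the two barriers share one level, B3LYP-D3(BJ)/def2-SVP in the gas phase, which also gave geometries and harmonic frequencies; in this class one molecule passes through the saddle point. No vibration is ever at rest; what all of them keep at absolute zero is the zero-point energy, and its change enters the barrier. In electronic energy the barrier is 6.6 kcal/mol, with zero-point energy 6.3 kcal/mol: this step's correction comes to -0.3 kcal/mol. The class is counted over 38 steps: their median correction is -0.2 kcal/mol, and four in five of them fall between -0.3 kcal/mol and -0.1 kcal/mol; the step told here lies at the lower end of that range. A margin of 0.1 kcal/mol around the electronic barrier less 0.2 kcal/mol took in at least four in five of these steps: keep it for a further step. Here: 6.4 kcal/mol with the median correction, 6.3 kcal/mol by the calculation: 0.1 kcal/mol apart, inside the margin.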